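`C[N:4](C)[C@H:1](N)/[CH:6]=[CH:5]\O`

Four atoms, N4, C1, C6 and C5, make up the ring of the reacting atoms at the saddle point of this step: `C[N:4](C)[C@H:1](N)/[CH:6]=[CH:5]\O>>C[N:4](C)[C@H:5](O)/[CH:6]=[CH:1]/N`. In this step, as in every member of its class, a carbon-nitrogen bond forms, a carbon-nitrogen bond breaks, a carbon-carbon single bond becomes a double bond and a carbon-carbon double bond becomes a single bond; the members are steps that start from one molecule, all from two public data sets and recomputed here. Membership goes by the changing bonds and by which of them share an atom, not by what else the molecule bears; the largest member has 9 non-hydrogen atoms.

What is the reactant? It is an open chain of three carbons, C1, C6 and C5, with a double bond between C6 and C5. C1 is a stereocentre bearing one hydrogen, an amino group and the dimethylamino group, whose nitrogen is N4. C6 bears one hydrogen, and C5 bears one hydrogen and a hydroxyl group. Across the double bond, C1 and the hydroxyl group stand cis.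

Which bonds change among these atoms? C1-N4 breaks and N4-C5 forms. C5-C6 drops to a single bond and C1-C6 rises to a double bond.

What is new in the product? C5 is now the stereocentre, bearing the dimethylamino group, the hydroxyl group and one hydrogen. C1 is now a doubly bonded carbon, bearing the amino group and one hydrogen. Across the new double bond, C5 and the amino group stand trans.

Measured from the minimum at the reactant end of the path, the two barriers share one level, B3LYP-D3(BJ)/def2-SVP in the gas phase, which also gave geometries and harmonic frequencies; in this class one molecule passes through the saddle point. To the electronic barrier is added the change in zero-point energy, the energy that a molecule's vibrations keep even at absolute zero. In electronic energy the barrier is 64.9 kcal/mol, with zero-point energy 62.3 kcal/mol: this step's correction comes to -2.6 kcal/mol. In the 165 steps counted for this class the median correction is -1.8 kcal/mol, four in five from -2.9 kcal/mol to -1.1 kcal/mol; this step's correction lies inside that range. On a further step of the class take 1.8 kcal/mol off the electronic barrier and keep a margin of 1.1 kcal/mol: that held in at least four of five counted steps. For this step the median correction gives 63.1 kcal/mol, the computed barrier 62.3 kcal/mol: a gap of 0.8 kcal/mol, inside the margin.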